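What do the drawn structures say before any energy is asked for? The reactant `C1CCC([C:4]([S:8][CH2:3][CH:7]=[CH2:2])=[CH2:9])C1` has a sulfur atom, S8, between two unsaturated arms. On one side S8 is bonded to C4, which carries a cyclopentyl ring and a double bond to the methylene C9. On the other side S8 is bonded to the methylene C3 of an allyl group, with C7 and the terminal C2 beyond it. In the product `C1CCC([C:4](=[S:8])[CH2:9][CH2:2][CH:7]=[CH2:3])C1` the bond C9-C2 forms and S8-C3 breaks. C4-S8 rises to a double bond and C3-C7 rises to a double bond, while C9-C4 drops to a single bond and C7-C2 drops to a single bond. The reacting atoms form a ring of six atoms at the transition state, in a chair shape.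

How high would one place the climb from the structures alone? The forecaster reasoned that the long, weak bond from sulfur to the allyl carbon and the diffuse lone pair on sulfur should make the cyclic array easier to reach than in the oxygen analogue. It reasoned that the alkyl group on C4 would support the developing thiocarbonyl character and trim the barrier somewhat. For the reaction energy the forecaster argued that the stronger single bond gained and the weaker pi bond gained would largely cancel. It expected the thioketone character of the product to tip the balance to a mildly exothermic step.

A number needs its convention stated: energies are given in electronic energy at ωB97M-V/def2-TZVP//B3LYP-D3(BJ)/def2-SVP in the gas phase, unless something else is named, and a barrier is counted from the reactant at its lowest located minimum. On the height of the saddle point, the blind forecast of 23.0 kcal/mol for the barrier in electronic energy above the reactant at its lowest located minimum at ωB97M-V/def2-TZVP//B3LYP-D3(BJ)/def2-SVP in the gas phase came out 2.0 kcal/mol too low, which counts as a hit. The blind forecast of -6.0 kcal/mol for the reaction energy in electronic energy between the separate, relaxed molecules of the two sides at ωB97M-V/def2-TZVP//B3LYP-D3(BJ)/def2-SVP in the gas phase came out 0.8 kcal/mol too low, which counts as a hit.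

From which minimum is the count taken? Starting at the other available zero, the calculation finds a barrier in electronic energy above the minimum at the reactant end of the path at ωB97M-V/def2-TZVP//B3LYP-D3(BJ)/def2-SVP in the gas phase that comes to 24.7 kcal/mol.

What does the same geometry give at other levels? Side by side, with the saddle point and the minima on both sides kept as optimised at B3LYP-D3(BJ)/def2-SVP, the barrier in electronic energy above the reactant at its lowest located minimum in the gas phase comes to 18.0 kcal/mol at B3LYP-D3(BJ)/def2-SVP, 19.1 kcal/mol at B3LYP/6-31G(d), 23.4 kcal/mol at M06-2X/def2-TZVP, 23.1 kcal/mol at ωB97X-D/def2-SVP and 25.0 kcal/mol at ωB97M-V/def2-TZVP. As a shift, set against B3LYP-D3(BJ)/def2-SVP, M06-2X/def2-TZVP//B3LYP-D3(BJ)/def2-SVP raises the barrier, counted from the reactant at its lowest located minimum, by 5.4 kcal/mol, both in electronic energy in the gas phase. Likewise, set against B3LYP-D3(BJ)/def2-SVP, ωB97X-D/def2-SVP//B3LYP-D3(BJ)/def2-SVP raises the barrier, counted from the reactant at its lowest located minimum, by 5.1 kcal/mol, both in electronic energy in the gas phase.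

What does a surrounding medium change? For the polar case, going from the gas phase to the SMD (solvation model based on density) continuum model of acetonitrile at B3LYP-D3(BJ)/def2-SVP, in electronic energy, moves the barrier, counted from the reactant at its lowest located minimum, by 0.9 kcal/mol, which counts as about the same. For the other solvent, going from the gas phase to the SMD (solvation model based on density) continuum model of toluene at B3LYP-D3(BJ)/def2-SVP, in electronic energy, moves the barrier, counted from the reactant at its lowest located minimum, by 0.7 kcal/mol, which counts as about the same.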